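`[CH:5]#[N+:2][S-:1].N#CC/[N:9]=[CH:3]/c1ccccc1`

Take the bonds C5-N9 and S1-C3, and find their atoms in this reaction: `[CH:5]#[N+:2][S-:1].N#CC/[N:9]=[CH:3]/c1ccccc1>>N#CC[N:9]1[CH:5]=[N:2][S:1][C@H:3]1c1ccccc1`. As drawn, from left to right, this step is a 1,3-dipolar cycloaddition of a nitrile sulfide to an imine. Now, what do you have on the left? The nitrile sulfide is a chain of three heavy atoms: C5 carries one hydrogen and a triple bond to N2, N2 bears a formal positive charge, and S1 at the other end bears a formal negative charge. And its partner? The imine has its double bond between N9 and C3; N9 carries a cyanomethyl group, and C3 carries one hydrogen and a phenyl ring. What is new on the right? Two bonds form: C5-N9 joins the carbon end of the nitrile sulfide to the imine nitrogen, and S1-C3 joins the sulfur end to the imine carbon. Does anything break outright? Nothing does; the change lies in two multiple bonds: N9-C3 drops to a single bond, and C5-N2, triple on the left, is a double bond on the right. The product is a neutral five-membered ring of N9, C5, N2, S1 and C3, with both formal charges gone. C3 is a stereocentre in the product, drawn with one configuration, and bears S1, N9, the phenyl ring and its hydrogen. The geometries come from B3LYP-D3(BJ)/def2-SVP and stay the same at both levels; the energies are electronic, in the gas phase; by reaction energy is meant the difference between the separate, relaxed molecules of the two sides. This step's reaction energy is -41.2 kcal/mol at B3LYP-D3(BJ)/def2-SVP and -37.1 kcal/mol at B3LYP-D3(BJ)/def2-TZVP, a shift of +4.1 kcal/mol. In this class, with 69 steps counted, the shift has a median of +5.1 kcal/mol, eight of ten from +3.6 kcal/mol to +6.6 kcal/mol; among those counted, this step lies inside that span. Given a further step of the class, the reaction energy at B3LYP-D3(BJ)/def2-TZVP is estimated as the one at B3LYP-D3(BJ)/def2-SVP plus 5.1 kcal/mol; the margin is 1.5 kcal/mol (how far the span above reaches from its median); what the margin covers is the shift's spread among the counted steps, not the error of either level. This step by the rule: -41.2 kcal/mol plus 5.1 kcal/mol comes to -36.1 kcal/mol, against -37.1 kcal/mol at B3LYP-D3(BJ)/def2-TZVP, a gap of 1.0 kcal/mol, inside the margin.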